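A: Which bonds have to change in `C[C:9](O)=[O:7].C[C:5](N)=[CH2:4]>>C[C:9]1(O)[O:7][CH2:4][C:5]1(C)N`, and what does each reacting atom carry once they have?

B: C9-C5 and O7-C4 are the two bonds to make, while C5-C4 and C9-O7 are double bonds that each drop to a single bond. A carbon-carbon bond forms, a carbon-oxygen bond forms, a carbon-carbon double bond becomes a single bond and a carbon-oxygen double bond becomes a single bond: this pattern the step shares with the other members of its class, steps that start from two molecules, all from a public data set, all recomputed at one level. In the steps of one class the same bonds change and the same ones share an atom; the members have at most 10 non-hydrogen atoms.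

Now look at what sits at those atoms. One partner is acetic acid, `C[C:9](=[O:7])O`. Its carboxyl carbon C9 carries a methyl group and a hydroxyl group, and it is doubly bonded to O7. The other partner is a small enamine, `[CH2:4]=[C:5](C)N`. There, C5 carries a methyl group and an amino group, and it is doubly bonded to C4, a methylene end with two hydrogens.

The product, `C[C:5]1(N)[CH2:4][O:7][C:9]1(C)O`, is an oxetane: its new four-membered ring is made of C9, O7, C4 and C5. C9 now bears the methyl and hydroxyl groups on the ring, and C5 bears the methyl and amino groups. O7 is the ring oxygen, and C4 is the ring methylene.

One level throughout, B3LYP-D3(BJ)/def2-SVP, gas phase, geometries and harmonic frequencies included; in this class two molecules meet at the saddle point; each barrier is taken from the separated molecules. Zero-point energy is what a molecule's vibrations keep at absolute zero; a barrier takes in its change from starting point to saddle point. A correction of +0.6 kcal/mol leads from this step's barrier of 67.8 kcal/mol in electronic energy to 68.4 kcal/mol with zero-point energy. 181 of this class's steps give a median correction of +1.0 kcal/mol; their middle four fifths span +0.1 kcal/mol to +2.0 kcal/mol; the step told here lies inside that range. A margin of 1.0 kcal/mol around the electronic barrier plus 1.0 kcal/mol took in at least four in five of these steps: keep it for a further step. The rule's answer for this step is 68.8 kcal/mol, the calculated barrier 68.4 kcal/mol; they part by 0.4 kcal/mol: inside the margin.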